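`C/[N+:5]([CH2-:7])=[CH:9]/c1ccc(F)cc1.[CH2:6]=[CH2:4]`

Let us stay at the board and take the drawing slowly. N5 sits in the middle of the ylide; it carries a methyl group and a formal positive charge. On one side of it stands C9, joined to N5 by a double bond, with one hydrogen and a phenyl ring that has a fluorine at its para position. On the other side stands C7, a methylene end with a formal negative charge. The partner is ethylene: C6 and C4, joined by a double bond, each with two hydrogens and no other group. Written out, the step is `C/[N+:5]([CH2-:7])=[CH:9]/c1ccc(F)cc1.[CH2:6]=[CH2:4]>>C[N:5]1[CH2:7][CH2:4][CH2:6][C@@H:9]1c1ccc(F)cc1`.

As drawn, from left to right, this step is a 1,3-dipolar cycloaddition of an azomethine ylide to an alkene.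

Now we mark what the drawing demands. C9-C6 forms and C7-C4 forms, and each of these links a carbon of the ylide to a carbon of ethylene. C6-C4 drops to a single bond, and C9-N5 drops to a single bond. The drawn product is a ring of five atoms. In it N5 keeps its methyl group and carries no formal charge, C7 is a methylene group, and C9 keeps its fluorinated ring and is a stereocentre.

We agree on our terms at this point. Unless something else is named, an energy here is an electronic energy at B3LYP-D3(BJ)/def2-SVP in the gas phase and a barrier is counted from the complex of the two partners. The bond orders are of Wiberg's kind, in the IAO basis.

We put one finger on C9 and C6 and another on C7 and C4. At 1% of the stretch of the path in which the bonds change, the electronic energy at B3LYP-D3(BJ)/def2-SVP in the gas phase is 1.3 kcal/mol above the complex of the two partners, with C9-C6 at 2.78 Å (bond order 0.08), C7-C4 at 2.78 Å (0.09).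

Where does the transition state lie? The transition state lies at 31% of the stretch of the path in which the bonds change. And how high does it stand? The climb comes out as a 3.9 kcal/mol barrier at B3LYP-D3(BJ)/def2-SVP in the gas phase, in electronic energy, above the complex of the two partners. Alongside it we write a 4.7 kcal/mol barrier at ωB97M-V/def2-TZVP//B3LYP-D3(BJ)/def2-SVP in the gas phase, in electronic energy, above the complex of the two partners.

How far have the forming bonds moved at that point? The two forming bonds have made 24% of their change in bond order at the transition state, on average: by that measure (under 40% early, over 60% late) it is early; where it lies on the way, in per cent of the stretch, is another measure. The path runs in one stage.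

We go on along the path and return to C9, C6, C7 and C4. At 50% of the stretch of the path in which the bonds change, the electronic energy at B3LYP-D3(BJ)/def2-SVP in the gas phase is 0.6 kcal/mol below the complex of the two partners, with C9-C6 at 2.29 Å (bond order 0.47), C7-C4 at 2.13 Å (0.57).

The point at 50% of that stretch is not the path's end: its energy stands 60.3 kcal/mol above the minimum at the product end of the path. The calculation gives a -60.9 kcal/mol reaction energy at B3LYP-D3(BJ)/def2-SVP in the gas phase, in electronic energy, between the minima at the two ends of the path. On the same geometries the more reliable ωB97M-V/def2-TZVP puts this step's reaction energy about 7 kcal/mol lower than B3LYP-D3(BJ)/def2-SVP does, which would make it about -68 kcal/mol.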